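The hydrogen member: `[CH:3]#[N+:7][S-:8].CS[CH:5]=[CH2:1]>>CS[C@H:5]1[CH:3]=[N:7][S:8][CH2:1]1`

The difluoromethyl member: `FC(F)[C:3]#[N+:7][S-:8].CS[CH:5]=[CH2:1]>>CS[C@@H:5]1[C:3](C(F)F)=[N:7][S:8][CH2:1]1`

As drawn, from left to right, either reaction is a 1,3-dipolar cycloaddition of a nitrile sulfide to an alkene.

The alkene is one and the same molecule in the two reactions: methyl vinyl sulfide, `CS[CH:5]=[CH2:1]`, with the methylthio group on C5 and C1 as the terminal methylene end. The nitrile sulfide core is common to both as well: C3 is triple-bonded to N7, N7 carries the formal plus charge and is bonded to S8, and S8 carries the formal minus charge. Two bonds form, C3-C5 and S8-C1, and nothing breaks as drawn. C5-C1 drops to a single bond. C3-N7, a triple bond in the nitrile sulfide, is drawn as a double bond in the product. The one group that is changed sits on C3: a hydrogen in the hydrogen member, `[CH:3]#[N+:7][S-:8]`, and a difluoromethyl group in the difluoromethyl member, `FC(F)[C:3]#[N+:7][S-:8]`. C3 takes on the new bond to C5, so the group stands directly on an atom that gains a bond. Each product is a neutral five-membered ring holding one nitrogen and one sulfur. In `CS[C@H:5]1[CH:3]=[N:7][S:8][CH2:1]1`, C3 still bears its hydrogen; in `CS[C@@H:5]1[C:3](C(F)F)=[N:7][S:8][CH2:1]1`, it still bears the difluoromethyl group; C5 bears the methylthio group in each.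

Gaps of 1.0 kcal/mol or less are left uncalled; one set of geometries, from B3LYP-D3(BJ)/def2-SVP, serves both kinds of energy, and the harmonic frequencies come from there too; the level and the medium stay the same throughout: B3LYP-D3(BJ)/def2-SVP, in the gas phase; either member's barrier starts from the separated molecules; to get the zero-point-corrected energy, the harmonic vibrations' zero-point energy is added to the electronic energy.

In electronic energy the calculation gives 5.9 kcal/mol for the hydrogen member and 2.1 kcal/mol for the difluoromethyl member: the difluoromethyl member has the lower barrier, by 3.8 kcal/mol.

The hydrogen member comes to a barrier of 7.2 kcal/mol in the zero-point-corrected energy, the difluoromethyl member to one of 3.1 kcal/mol; the difluoromethyl member's is the lower by 4.1 kcal/mol.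

The hydrogen member's barrier moves by +1.3 kcal/mol from electronic energy to the zero-point-corrected energy, the difluoromethyl member's by +1.0 kcal/mol: the gap (the difluoromethyl member's barrier less the hydrogen member's) goes from -3.8 kcal/mol to -4.1 kcal/mol and so moves by 0.3 kcal/mol.

Across 522 counted pairs of 364 reactions in this class, the median size of a barrier's move is 1.1 kcal/mol, that of a gap's move 0.1 kcal/mol; 0.3 kcal/mol or less is the move of eight gaps in ten; where the gap is called in electronic energy, in 284 pairs, the order holds in the zero-point-corrected energy in 270, turns in none and is too close to call in 14; this pair is among those counted.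

Turning to a further pair of the class, the gap in electronic energy stands for the gap in the zero-point-corrected energy, give or take 0.3 kcal/mol in eight cases of ten; the barriers themselves move at least twice as far: 1.1 kcal/mol in the median against 0.1 kcal/mol; these numbers leave aside how near the harmonic treatment comes to the truth.

Worked on this pair: a move of 0.3 kcal/mol, within the allowance of 0.3 kcal/mol; the order of the two holds, with the difluoromethyl member the lower in electronic energy as in the zero-point-corrected energy.

How often such an estimate holds was counted on some computed cases of the class; for further cases it may hold less often.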